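Question: for the ring closure `C=[CH:6]CC(N)[C:9](N)=[O:7]>>C=[C:6]1CC(N)[C:9]1(N)[OH:7]`, follow the changing bonds along the computed path and state where the transition state lies, in which sequence the bonds change, and how high the barrier is.

Answer. The reactant `C=[CH:6]CC(N)[C:9](N)=[O:7]` is an open chain. C6 is the inner carbon of a terminal vinyl group; it carries H6, is doubly bonded to the terminal methylene carbon, and is attached to a methylene group of the chain. That methylene group leads to a carbon bearing an amino group, and this carbon is bonded to C9. C9 is the carbon of a primary amide: it carries a second amino group and is doubly bonded to O7. In the product `C=[C:6]1CC(N)[C:9]1(N)[OH:7]` the chain has become a four-membered carbon ring with an exocyclic methylene group on C6, and C9 holds the amino group and a hydroxyl group side by side.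

Reading reactant against product gives the list of changes. C9-C6 forms and closes the ring. O7-H6 forms, which makes the hydroxyl group. C6-H6 breaks. C9-O7 drops to a single bond. The reacting atoms C6, H6, O7 and C9 form a ring of four atoms at the transition state.

Three questions are open. Where on the path does the transition state lie? Does the hydrogen move in the same part of the path as the ring closure? How high is the barrier?

Two conventions come in at this point. For the energies, barriers are counted from the minimum at the reactant end of the path; unless something else is named they are given in electronic energy, in the gas phase, at B3LYP-D3(BJ)/def2-SVP. For the bonding, charges are IAO charges and bond orders are Wiberg bond orders in the IAO basis.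

The place to look at is the top of the path, and there the position of H6 between C6 and O7, set beside the distance from C9 to C6. The calculation finds that at 25% of the stretch of the path in which the bonds change the electronic energy at B3LYP-D3(BJ)/def2-SVP in the gas phase is 81.2 kcal/mol above the minimum at the reactant end of the path, with C9-C6 at 2.35 Å (bond order 0.22), O7-H6 at 1.05 Å (0.60), C6-H6 at 1.78 Å (0.20). This point is the saddle point itself: the transition state comes at 25% of the stretch of the path in which the bonds change.

On the sequence, along the path C9-C6 lags behind C6-H6. For the two bonds to H6, along the path C6-H6 and O7-H6 change together.

The height of the step is then a barrier in electronic energy above the minimum at the reactant end of the path at B3LYP-D3(BJ)/def2-SVP in the gas phase that comes to 81.2 kcal/mol. A single-point energy on the same geometries yields a barrier in electronic energy above the minimum at the reactant end of the path at ωB97M-V/def2-TZVP//B3LYP-D3(BJ)/def2-SVP in the gas phase that comes to 82.3 kcal/mol.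

What remains to be inspected is the product end, where the thing to look at is the carbon-carbon distance across the new ring and the energy that goes with it: at 97% of the stretch of the path in which the bonds change the electronic energy at B3LYP-D3(BJ)/def2-SVP in the gas phase is 56.6 kcal/mol above the minimum at the reactant end of the path, with C9-C6 at 1.80 Å (bond order 0.81), O7-H6 at 0.96 Å (0.85), C6-H6 at 2.36 Å (0.01).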